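A: We begin at the reactant end of the path, where `COC(=O)C1=C[C@H]2C(=O)O[C@@H]1C=C2C(C)=O` still holds all its bonds. The whole step as drawn is `COC(=O)[C:4]1=[CH:3][C@H:2]2[C:6](=O)[O:8][C@@H:11]1[CH:7]=[C:10]2C(C)=O>>COC(=O)[c:4]1[cH:3][cH:2][c:10](C(C)=O)[cH:7][cH:11]1.O=[C:6]=[O:8]`.

B: As drawn, from left to right, this step is a retro-Diels-Alder loss of carbon dioxide from the bicyclic adduct of a 2-pyrone and an alkyne. Read me the skeleton.

A: C2 and C11 are the two bridgehead carbons, each bearing one hydrogen. Three bridges of two atoms join them: C3 and C4, linked by a double bond; C10 and C7, also linked by a double bond; and C6 and O8, the bridge in which C6 is a carbonyl carbon. O8 is bonded to both C6 and C11. C4 carries the ester group and C10 the acetyl group.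

B: Name the bonds that must go.

A: Two bonds break, C2-C6 and C11-O8. C6 leaves with O8 and its carbonyl oxygen as `O=C=O`.

B: Now the carbons that stay.

A: The all-carbon ring of the bicycle has six members. C2, C3, C4, C11, C7 and C10 stay together and form the benzene ring of `COC(=O)[c:4]1[cH:3][cH:2][c:10](C(C)=O)[cH:7][cH:11]1`, with the ester group and the acetyl group para to each other. C3-C4 and C10-C7 are drawn double in the reactant and belong to that ring in the product. The ester group and the acetyl group are drawn unchanged on both sides.

B: Set the conventions.

A: For all that comes, unless something else is named, an energy here is an electronic energy at B3LYP-D3(BJ)/def2-SVP in the gas phase, and a barrier is counted from the minimum at the reactant end of the path. On the bonds, by bond order is meant the Wiberg bond order in the IAO basis.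

B: Where does the transition state lie?

A: The transition state lies at 34% of the stretch of the path in which the bonds change. Look there at C2-C6 and C11-O8. At 34% of the stretch of the path in which the bonds change the electronic energy at B3LYP-D3(BJ)/def2-SVP in the gas phase is 13.6 kcal/mol above the minimum at the reactant end of the path, with C2-C6 at 1.75 Å (bond order 0.64), C11-O8 at 1.91 Å (0.46).

B: How high is that climb?

A: The calculation gives a barrier of 13.6 kcal/mol in electronic energy above the minimum at the reactant end of the path at B3LYP-D3(BJ)/def2-SVP in the gas phase. Beside it stands a barrier of 18.3 kcal/mol in electronic energy above the minimum at the reactant end of the path at ωB97M-V/def2-TZVP//B3LYP-D3(BJ)/def2-SVP in the gas phase.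

B: Is that transition state early or late, judged by the bonds?

A: Judged by how far the bond changes have come at the transition state, 38% on average (under 40% early, over 60% late), the transition state is early; the per cent of the stretch says where it lies on the way, which is another measure. In the calculation, the path runs in one stage.

B: Where do C2-C6 and C11-O8 stand near the close of their change?

A: At 97% of the stretch of the path in which the bonds change the electronic energy at B3LYP-D3(BJ)/def2-SVP in the gas phase is 24.9 kcal/mol below the minimum at the reactant end of the path, with C2-C6 at 2.36 Å (bond order 0.08), C11-O8 at 2.35 Å (0.03). At 97% of that stretch the path is not yet at its end: the energy there lies 29.1 kcal/mol above the minimum at the product end of the path. The step has a reaction energy in electronic energy between the minima at the two ends of the path at B3LYP-D3(BJ)/def2-SVP in the gas phase that comes to -54.0 kcal/mol.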